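Which bonds have to be made and broken, atom label by atom label, in `CCC(=O)[C:1]1=[CH:4][S:2][C:3](C)(C)[CH:8]=[CH:5]1>>CCC(=O)/[C:1]([CH:4]=[S:2])=[CH:5]/[CH:8]=[C:3](C)C`?

As drawn, from left to right, this step is a six-electron ring opening of a 2H-thiopyran, in which the bond from sulfur to the saturated ring carbon breaks, to an open-chain thiocarbonyl compound with a cis middle double bond.

One bond is broken: S2-C3. No pair of atoms that stands apart in the reactant becomes bonded in the product, and the sigma framework gains nothing new.

What is the molecule on the left? It is `CCC(=O)[C:1]1=[CH:4][S:2][C:3](C)(C)[CH:8]=[CH:5]1`, a ring of six atoms, C1, C4, S2, C3, C8 and C5, with sulfur as its one heteroatom.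

What sits at the reacting atoms? C3 carries two methyl groups. C1 carries a propanoyl group, a ketone joined to the ring through its carbonyl carbon. C4, C5 and C8 each carry one hydrogen, and S2 carries no substituent.

What is the molecule on the right? It is `CCC(=O)/[C:1]([CH:4]=[S:2])=[CH:5]/[CH:8]=[C:3](C)C`, an open chain whose two ends are S2 and C3. The hydrogen on C4 makes the sulfur end a thioaldehyde. The other end is a carbon with two methyl groups, and the propanoyl group is a branch at C1.

Which of the remaining bonds change as drawn? S2-C4 rises to a double bond. C3-C8 rises to a double bond, and so does C5-C1. C8-C5 drops to a single bond, and C1-C4 drops to a single bond.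

Geometries, harmonic frequencies and energies are all computed at B3LYP-D3(BJ)/def2-SVP in the gas phase; the class is one in which one molecule becomes another; both reaction energies are differences between the reactant and the product, each at its lowest located minimum, product side less reactant side; free energies are for ideal gases at 298.15 K, each species at 1 atm. This step's reaction energy is 15.3 kcal/mol in electronic energy and 11.2 kcal/mol in free energy: a correction of -4.1 kcal/mol. Of this correction -0.1 kcal/mol is zero-point energy and thermal enthalpy and -4.0 kcal/mol the entropy term.

Whatever the class, over 14,077 computed steps in which one molecule becomes another, the largest with 26 non-hydrogen atoms, the correction has a median of 0.0 kcal/mol, and four in five lie between -1.7 kcal/mol and +2.8 kcal/mol; a step of an unknown class can go by its electronic reaction energy alone, give or take 2.8 kcal/mol.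

For the 290 steps counted in this class alone the correction has a median of -2.8 kcal/mol and spans -3.5 kcal/mol to -2.0 kcal/mol in four cases of five; the step told here stands under that range. With the class known, take 2.8 kcal/mol off a further step's electronic reaction energy to get the one in free energy, with a margin of 0.8 kcal/mol, that range's farthest reach from its median; such a margin covers the correction alone and says nothing of how accurate either reaction energy is.

This step by the coarser rule: 15.3 kcal/mol unchanged, against 11.2 kcal/mol from the calculation, a gap of 4.1 kcal/mol, outside that rule's margin of 2.8 kcal/mol. By the class's median, 15.3 kcal/mol less 2.8 kcal/mol, the estimate for this step is 12.5 kcal/mol: a gap of 1.3 kcal/mol to the computed 11.2 kcal/mol, outside the class's margin of 0.8 kcal/mol; of the two the class's rule lands nearer.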